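Which bonds change in this step, read from the structures alone, and what do I allow for in the barrier of a step like it?

Take it from the groups that sit on the carbons in the reaction as drawn: `O=[C:1]=[CH:4]Br.CCO[CH:7]=[CH2:2]>>CCO[C@H:7]1[C:1](=O)[C@@H:4](Br)[CH2:2]1`.

As drawn, from left to right, this step is a [2+2] cycloaddition of a ketene with an alkene to a cyclobutanone.

In the ketene, `O=[C:1]=[CH:4]Br`, C1 is the central carbon of the cumulated chain: it carries a double bond to oxygen and a double bond to C4, and it bears no hydrogen. C4 is the end of that chain, and it bears a bromine atom and one hydrogen. The bromine stands directly on a reacting carbon, next to C1. In the alkene, `CCO[CH:7]=[CH2:2]`, C7 and C2 are joined by the double bond. C7 bears an ethoxy group through its oxygen, plus one hydrogen. C2 is a methylene end with two hydrogens and no other group. The ethyl part of the ethoxy group lies beyond that oxygen and takes no part in any bond change.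

Now pair up the atoms. C4 of the ketene meets C2 of the alkene, and C4-C2 forms. C1 of the ketene meets C7 of the alkene, and C1-C7 forms. In the ketene, C4-C1 drops to a single bond. In the alkene, C7-C2 drops to a single bond. The carbon-oxygen double bond at C1 and the carbon-bromine bond at C4 stand unchanged as drawn. The product, `CCO[C@@H:7]1[CH2:2][C@H:4](Br)[C:1]1=O`, is a ring of four carbons with a ketone at C1, the bromine on C4, the ethoxy group on C7 and a methylene at C2; C4 and C7 are drawn as stereocentres.

Barriers from the separated molecules, in electronic energy, in the gas phase, on geometries optimised at B3LYP-D3(BJ)/def2-SVP.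

+3.1 kcal/mol: by so much this step's barrier moves from B3LYP-D3(BJ)/def2-SVP, 21.7 kcal/mol, to B3LYP-D3(BJ)/def2-TZVP, 24.8 kcal/mol.

Eight of ten of the 86 steps of its class computed alike show a move between +2.0 kcal/mol and +4.0 kcal/mol, with a median of +2.9 kcal/mol: this step lies inside that span.

In eight of ten or more of these steps the class's median, added to the barrier at B3LYP-D3(BJ)/def2-SVP, gave the barrier at B3LYP-D3(BJ)/def2-TZVP to within 1.1 kcal/mol: on a next step of the class computed alike allow for that much.

Held against this step: the sum, 24.6 kcal/mol, lies 0.2 kcal/mol from the barrier at B3LYP-D3(BJ)/def2-TZVP, 24.8 kcal/mol: inside the allowance.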